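`COC[C:6]1=[CH:4][CH2:8][S:3](=O)(=O)[CH2:5][CH:1]=[C:7]1C`

Two bonds have to be broken, C8-S3 and C5-S3, and none has to be made between atoms that are apart in the reactant: `COC[C:6]1=[CH:4][CH2:8][S:3](=O)(=O)[CH2:5][CH:1]=[C:7]1C>>COC/[C:6]([CH:4]=[CH2:8])=[C:7](\C)[CH:1]=[CH2:5].O=[S:3]=O`. The step drawn here, read from left to right, is a cheletropic loss of sulfur dioxide from a 2,7-dihydrothiepine 1,1-dioxide to a hexa-1,3,5-triene whose middle double bond is cis along the chain. In the triene that forms, the chain runs cis through the middle double bond, so the two other groups on that bond, one of them a methyl group, stand cis to each other; whether the bond is labelled E or Z depends only on the priority ranks of its groups. The reactant is a seven-membered ring that runs S3, C8, C4, C6, C7, C1, C5 and back to S3. S3 bears two oxo oxygens, and its two ring neighbours, C8 and C5, are methylene carbons. C4 and C1 each carry one hydrogen. C4-C6 and C7-C1 are the two ring double bonds, and the single bond C6-C7 joins them. C6 bears a methoxymethyl group and C7 a methyl group. With C8-S3 and C5-S3 gone, the ring is open and S3 departs with its two oxo oxygens. C4-C6 drops to a single bond, and so does C7-C1. C8-C4 rises to a double bond, as do C1-C5 and C6-C7. C8 and C5 now stand as the terminal methylene carbons of the chain, each with a double bond to its neighbour. Both barriers are electronic energies in the gas phase, counted from the reactant at its lowest located minimum, on geometries from B3LYP-D3(BJ)/def2-SVP. 37.9 kcal/mol at M06-2X/def2-TZVP, 40.5 kcal/mol at ωB97M-V/def2-TZVP: this step's barrier moves by +2.6 kcal/mol between the two. The 109 steps of its class computed alike show +2.7 kcal/mol in the median for that change, eight of ten between +2.5 kcal/mol and +3.0 kcal/mol: this step lies inside that span. For a next step computed alike expect the barrier at ωB97M-V/def2-TZVP within 0.3 kcal/mol of its barrier at M06-2X/def2-TZVP plus the class's median: it held in eight of ten or more of these steps. Left as it stands, this step's 37.9 kcal/mol at M06-2X/def2-TZVP lies 2.6 kcal/mol from its barrier at ωB97M-V/def2-TZVP; the sum with the median, 40.6 kcal/mol, is 0.1 kcal/mol off, within the allowance. This step does not belong to the 109 steps counted.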